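`Cl[C:9]#[N+:3][O-:7].FC(F)(F)[N:6]=[CH2:4]>>FC(F)(F)[N:6]1[C:9](Cl)=[N:3][O:7][CH2:4]1`

`C[C:9]#[N+:3][O-:7].FC(F)(F)[N:6]=[CH2:4]>>C[C:9]1=[N:3][O:7][CH2:4][N:6]1C(F)(F)F`

The pair shown is made of two reactions of a single class: each time, from left to right as drawn, a 1,3-dipolar cycloaddition of a nitrile oxide to an imine.

A single group separates the two reactions: the chloro member carries a chlorine atom on C9 where the methyl member carries a methyl group. On the left-hand side of each reaction stand two molecules. One is the nitrile oxide, with C9 triply bonded to N3 and N3 bonded to O7; its formal charges are a plus on N3 and a minus on O7. The other is the imine, whose N6 bears a trifluoromethyl group and is double-bonded to C4, a methylene end. On the right-hand side of each reaction stands one molecule, a five-membered ring that runs through C9, N3, O7, C4 and N6 and closes back on C9. The right-hand side has two bonds that the left-hand side lacks: C9-N6 and O7-C4. No pair of atoms bonded on the left is left unbonded on the right, but C9-N3, triple on the left, is a double bond in the ring, and N6-C4 drops to a single bond. The formal charges on N3 and O7 are gone. The changed group sits on C9 on both sides, directly on an atom whose bonds change; on the right-hand side that carbon is the ring atom between N6 and N3.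

Right-hand side less left-hand side, taken between the separate, relaxed molecules of the two sides: that is either member's reaction energy; two reaction energies within 1.0 kcal/mol of each other are too close to call; otherwise the more negative one is named as the lower; the same structures, optimised at B3LYP-D3(BJ)/def2-SVP, are used for both kinds of energy, and the harmonic frequencies come from that level; the level B3LYP-D3(BJ)/def2-SVP and the gas phase are common to the four reaction energies; the conditions behind a free energy are an ideal gas at 1 atm for each molecule, and 298.15 K; a product that is one molecule has less free motion than the two reactants had, and only the free energy counts that loss of entropy.

In electronic energy, -45.7 kcal/mol is computed as the reaction energy of the chloro member, -40.9 kcal/mol as that of the methyl member: the chloro member is lower in reaction energy by 4.8 kcal/mol.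

The chloro member's reaction energy in free energy amounts to -27.7 kcal/mol, the methyl member's to -24.2 kcal/mol; the two differ by 3.5 kcal/mol, with the chloro member the lower.

The difference, the methyl member's reaction energy less the chloro member's, is itself a reaction energy: that of a formal exchange, the methyl member's reaction run forwards and the chloro member's run backwards.

The step from electronic energy to free energy changes the reaction energy of the chloro member by +18.0 kcal/mol and that of the methyl member by +16.7 kcal/mol: the difference goes from +4.8 kcal/mol to +3.5 kcal/mol, a change of 1.3 kcal/mol.

From 67 reactions of this class 81 pairs were formed and counted: the median sizes are 17.3 kcal/mol for the shift of a reaction energy and 0.8 kcal/mol for the change of a difference; in eight pairs out of ten the change stays at 1.7 kcal/mol or less; 67 pairs can be ranked in electronic energy, and in free energy the ranking is unchanged in 58, reversed in none and lost, as too close, in 9; this pair is one of the pairs counted for the class.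

Looking ahead to the next pair of this class, take the difference as it stands in electronic energy and use that value in free energy: eight pairs out of ten stay within 1.7 kcal/mol; the lower member stays the lower in 58 of 67 pairs that can be ranked; one reaction energy alone shifts by 17.3 kcal/mol in the median, at least double the 0.8 kcal/mol of a difference; the 1.7 kcal/mol reflects how the differences scatter, not how accurate the harmonic treatment is.

The rule, applied to this pair, misses by 1.3 kcal/mol, within the 1.7 kcal/mol allowed; in electronic energy as in free energy, the lower reaction energy belongs to the chloro member.

How often such an estimate holds was counted on some computed cases of the class; for further cases it may hold less often.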